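`F/[CH:2]=[CH:8]/[CH:9]=[CH2:3].N#C/[CH:7]=[CH:1]/Cl`

One position varies in this series: the group on C2 of the diene, where the calculation tries fluoro, methoxy, bromo, methyl, acetoxy, 2-furyl and trifluoromethyl. Each diene meets the same partner, `N#C/[CH:7]=[CH:1]/Cl`, which carries a cyano group on C7 and a chlorine atom on C1. For the fluoro member the reaction reads `F/[CH:2]=[CH:8]/[CH:9]=[CH2:3].N#C/[CH:7]=[CH:1]/Cl>>N#C[C@H:7]1[C@@H:2](F)[CH:8]=[CH:9][CH2:3][C@@H:1]1Cl`, and the other members use the same labels on the reacting atoms. Two bonds form in every member, C3-C1 and C2-C7, and the reacting atoms make a ring of six atoms at the transition state. C9-C8 rises to a double bond, and C3-C9, C8-C2 and C1-C7 each drop to a single bond.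

What differs sits on C2 itself, one of the two diene carbons that take up a new bond. As drawn, the groups fall into three sets by the atom joined to C2: a halogen in the fluoro and bromo members (`C=C/C=C/F`, `C=C/C=C/Br`), oxygen in the methoxy and acetoxy members (`C=C/C=C/OC`, `C=C/C=C/OC(C)=O`), and carbon in the methyl, trifluoromethyl and 2-furyl members (`C=C/C=C/C`, `C=C/C=C/C(F)(F)F`, `C=C/C=C/c1ccco1`). The 2-furyl group brings a ring of five atoms, joined through a ring carbon.

How high is the barrier in each set, and which other quantity changes with it from member to member? What follows is electronic energy at ωB97M-V/def2-TZVP on geometries from B3LYP-D3(BJ)/def2-SVP in the gas phase wherever nothing else is named, with each barrier counted from the separated molecules. Each member's transition state is the endo one; the exo paths are not compared here. Setting a halogen beside an oxygen on C2, the barrier in electronic energy above the separated molecules at ωB97M-V/def2-TZVP//B3LYP-D3(BJ)/def2-SVP in the gas phase for the fluoro member, 20.2 kcal/mol, is higher than that for the methoxy member, 18.4 kcal/mol. For the bromo and methyl members, the barrier in electronic energy above the separated molecules at ωB97M-V/def2-TZVP//B3LYP-D3(BJ)/def2-SVP in the gas phase for the methyl member, 19.2 kcal/mol, is lower than that for the bromo member, 20.3 kcal/mol. Two further groups stand side by side as well: the barrier in electronic energy above the separated molecules at ωB97M-V/def2-TZVP//B3LYP-D3(BJ)/def2-SVP in the gas phase for the 2-furyl member, 19.3 kcal/mol, is higher than that for the acetoxy member, 18.0 kcal/mol. The calculation gives a barrier of 21.3 kcal/mol in electronic energy above the separated molecules at ωB97M-V/def2-TZVP//B3LYP-D3(BJ)/def2-SVP in the gas phase for the trifluoromethyl member. The series covers a range of 3.3 kcal/mol between the lowest and the highest value of the barrier in electronic energy above the separated molecules at ωB97M-V/def2-TZVP//B3LYP-D3(BJ)/def2-SVP in the gas phase in the series.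

How far have the two new bonds come at the transition state? By bond order is meant the Wiberg bond order in the IAO basis, by charge the IAO charge, at B3LYP-D3(BJ)/def2-SVP. The transition state is early in all seven members. Within the pair of new bonds, at the transition state of the methoxy member, C2-C7 is less advanced than C3-C1, and C3-C1 is further along than C2-C7 at the transition state of the 2-furyl member.

The next quantity is the charge on the atom that carries the group. In rising order of the charge on C2 at the transition state: the bromo member, -0.18 e, and the trifluoromethyl member, -0.17 e, about the same; the 2-furyl member, -0.11 e; the methyl member, -0.07 e; the acetoxy member, 0.09 e; the methoxy member, 0.12 e; the fluoro member, 0.19 e. Does the charge on C2 at the transition state go along with the barrier here? Among the seven members, in ten of the twelve pairs that differ in both, the lower barrier in electronic energy above the separated molecules at ωB97M-V/def2-TZVP//B3LYP-D3(BJ)/def2-SVP in the gas phase goes with the more positive charge on C2 at the transition state, in the other two with the more negative. The new bond from C2 ends on C7, the carbon with the cyano group. The two members with a halogen on C2 show a charge of -0.21 e on C7 at the transition state of the fluoro member and a charge of -0.19 e on C7 at the transition state of the bromo member. Those with oxygen on C2 show a charge of -0.25 e on C7 at the transition state of the methoxy member and a charge of -0.22 e on C7 at the transition state of the acetoxy member. Those with carbon on C2 show a charge of -0.21 e on C7 at the transition state of the methyl member, a charge of -0.18 e on C7 at the transition state of the trifluoromethyl member and a charge of -0.22 e on C7 at the transition state of the 2-furyl member. Does the charge on C7 at the transition state go along with the barrier here? Among the seven members, in every pair that differs in both, the lower barrier in electronic energy above the separated molecules at ωB97M-V/def2-TZVP//B3LYP-D3(BJ)/def2-SVP in the gas phase goes with the more negative charge on C7 at the transition state; in four further pairs the barrier differs though that charge does not.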